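Start at the reactant end of the path, before any bond has started to change: the molecule is `CC1=C(OC(C)(C)C)CN=NC1`, and with labels on the reacting atoms it is `CC(C)(C)O[C:5]1=[C:7](C)[CH2:2][N:1]=[N:4][CH2:9]1`. The whole step as drawn is `CC(C)(C)O[C:5]1=[C:7](C)[CH2:2][N:1]=[N:4][CH2:9]1>>CC(C)(C)O[C:5]([C:7](C)=[CH2:2])=[CH2:9].[N:4]#[N:1]`. As drawn, from left to right, this step is a retro-Diels-Alder loss of dinitrogen from a 3,6-dihydropyridazine to a diene.

The reactant is a six-membered ring of four carbons and two nitrogens. Walking round it from the ether carbon: C5 is double-bonded to C7, C7 is single-bonded to the methylene carbon C2, C2 is single-bonded to N1, N1 is double-bonded to N4, N4 is single-bonded to the second methylene carbon C9, and C9 is single-bonded to C5.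

Now the substituents. C5 carries a tert-butoxy group through its oxygen, and C7 carries a methyl group. C2 and C9 each carry two hydrogens beside their two ring neighbours. N1 and N4 carry no hydrogen and no group: each is bonded to one methylene carbon and to the other nitrogen. Note the two sides of the ring as drawn: C9 stands next to the oxygen-bearing C5, and C2 stands next to the methyl-bearing C7.

Next, the bookkeeping of bonds. C9-N4 breaks and C2-N1 breaks, and these two cuts take the two nitrogens out of the ring as one molecule, dinitrogen, `[N:4]#[N:1]`. N1-N4 rises to a triple bond. On the carbon side, C9-C5 rises to a double bond, C7-C2 rises to a double bond, and C5-C7 drops to a single bond. Two bonds break, no bond forms between atoms that were apart, and four bonds change order.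

What remains of the ring is an open chain of four carbons, the diene `[CH2:2]=[C:7](C)[C:5](=[CH2:9])OC(C)(C)C`. Its two methylene ends are C9 and C2, and its two inner carbons are C5 with the tert-butoxy group and C7 with the methyl group. Both groups stay on the carbons that carry them in the reactant.

A bond's progress is the share made of its change in Wiberg bond order from end to end of the path; the energies, electronic, in the gas phase, at B3LYP-D3(BJ)/def2-SVP, count from the minimum at the reactant end of the path. The step has a barrier of 11.1 kcal/mol and a reaction energy of -30.7 kcal/mol. At the saddle point C9-N4 measures 1.84 Å (bond order 0.58) and C2-N1 measures 1.84 Å (bond order 0.58). There the two breaking bonds have come 39% of their way on the mean; in its class, 274 steps computed alike, the median is 38% and eight of ten lie between 35% and 41%: this step lies inside that span. Of these steps the half with a reaction energy of -31.5 kcal/mol or under has its saddle points at a median of 38%, the other half at 39%: within a point of each other: in this class the two halves do not part; this step is of the less downhill half. Three classes computed alike, in the order of their median reaction energies, each with that median and with the median of how far the bonds have come at its saddle points: this step's class, 274 steps: -31.5 kcal/mol, 38%; a 1,3-dipolar cycloaddition of an azimine to an alkene, 45 steps: -26.9 kcal/mol, 39%; a retro-Diels-Alder loss of an alkyne from a 7-oxanorbornadiene to a furan, 90 steps: +11.2 kcal/mol, 60%. Within 3 points of the median of this step's class: there lie eight of ten or more of its steps, and so much a next step of the class has to allow for. With the geometries unchanged, a better level, ωB97M-V/def2-TZVP, gives this step a reaction energy of -35.8 kcal/mol. At ωB97M-V/def2-TZVP the median reaction energy for this step's class would be about -36 kcal/mol in place of -31.5 kcal/mol.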